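`CCC[C:4]#[N+:1][S-:9].c1ccc([C:5]#[CH:6])nc1`

A propyl chain sits on C4 and a pyridine ring sits on C5 in the reaction as drawn: `CCC[C:4]#[N+:1][S-:9].c1ccc([C:5]#[CH:6])nc1>>CCC[c:4]1[n:1][s:9][cH:6][c:5]1-c1ccccn1`.

As drawn, from left to right, this step is a 1,3-dipolar cycloaddition of a nitrile sulfide to an alkyne.

What does the first molecule offer? In `CCC[C:4]#[N+:1][S-:9]`, three atoms in a row form the reacting end: C4, N1 and S9. C4 bears the propyl chain and is joined to N1 by a triple bond. N1 carries a formal positive charge and is joined to S9 by a single bond. S9 stands at the end of the molecule, carries a formal negative charge and bears no other group.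

What does the second molecule offer? In `[CH:6]#[C:5]c1ccccn1`, C5 and C6 are joined by a triple bond. C5 is bonded to the pyridine ring, at the ring carbon next to the ring nitrogen. C6 stands at the end of the molecule and bears one hydrogen.

Which atoms are joined? Two bonds form: C4-C5 links the carbon bearing the propyl chain to the carbon bearing the pyridine ring, and S9-C6 links the sulfur to the carbon bearing the hydrogen.

What happens to the triple bonds? C4-N1 and C5-C6 are both drawn as triple bonds on the left, and both are drawn as bonds of a ring on the right.

What is new in the product? In `CCC[c:4]1[n:1][s:9][cH:6][c:5]1-c1ccccn1`, a five-membered ring of C4, N1, S9, C6 and C5 has appeared. C4 bears the propyl chain, C5 the pyridine ring and C6 its hydrogen, while N1 and S9 bear no group and no formal charge.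

Counted from the separated molecules; in this class two molecules meet at the saddle point; all at B3LYP-D3(BJ)/def2-SVP in the gas phase, the geometries and harmonic frequencies too.

The energy that vibrations keep at absolute zero, the zero-point energy, differs between starting point and saddle point: that difference is added.

In electronic energy 3.0 kcal/mol, with zero-point energy 3.6 kcal/mol: this reaction's correction comes to +0.6 kcal/mol.

337 reactions counted for the class: a median correction of +0.5 kcal/mol, four in five between +0.3 kcal/mol and +0.8 kcal/mol.

Adding 0.5 kcal/mol to the electronic barrier of each of these reactions gave the one with zero-point energy to within 0.3 kcal/mol in at least four cases in five: the margin to keep.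

Here: 3.5 kcal/mol by the sum, 3.6 kcal/mol by the calculation: 0.1 kcal/mol apart, inside the margin.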